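The reactant `O=[C:3]1[CH2:4][C@H:6](C2CCC2)[CH2:1]1` is a four-membered ring ketone. The carbonyl carbon C3 carries the oxygen and is flanked by two methylene groups, C4 and C1. Both methylenes are joined to C6, the ring carbon opposite the carbonyl group, and C6 bears one hydrogen and a cyclobutyl substituent. That second four-membered ring appears unchanged in the products. The products are `O=[C:3]=[CH2:4]`, in which C3 and C4 stay joined, and `C1CC([CH:6]=[CH2:1])C1`, in which C6 and C1 stay joined.

Read against each other, the drawings fix the bookkeeping. C4-C6 breaks and C1-C3 breaks, and these are the two ring bonds that lie opposite each other. C4-C3 rises to a double bond, and C6-C1 rises to a double bond. The two breaking bonds differ in their surroundings as drawn. C1-C3 ends at the carbonyl carbon, while C4-C6 ends at the carbon that holds the cyclobutyl group.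

The drawings leave several things open. Do the two ring bonds open together, or one after the other, and in which order? Where along the path does the transition state lie? How high is the barrier, and how does the answer depend on the level chosen for the energy?

Two conventions are needed to follow the path. In what follows, by bond order is meant the Wiberg bond order in the IAO basis. Further, energies are given in electronic energy at B3LYP-D3(BJ)/def2-SVP in the gas phase, unless something else is named, and a barrier is counted from the minimum at the reactant end of the path.

The place to look is the top of the energy profile, and what matters there is the state of each of the two ring bonds. In the calculation, at 58% of the stretch of the path in which the bonds change the electronic energy at B3LYP-D3(BJ)/def2-SVP in the gas phase is 46.0 kcal/mol above the minimum at the reactant end of the path, with C4-C6 at 2.58 Å (bond order 0.28), C1-C3 at 1.72 Å (0.64). This point coincides with the saddle point, as the transition state lies at 58% of the stretch of the path in which the bonds change. The two lengths and the two bond orders at this point can be set side by side by the reader, and the question of sequence has a direct computed answer: along the path C4-C6 changes before C1-C3.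

What remains to be examined is the product end of the stretch. There the matter of interest is what remains of each ring bond and where the energy stands relative to the reactant minimum. The computed path shows that at 99% of the stretch of the path in which the bonds change the electronic energy at B3LYP-D3(BJ)/def2-SVP in the gas phase is 32.3 kcal/mol above the minimum at the reactant end of the path, with C4-C6 at 2.89 Å (bond order 0.02), C1-C3 at 2.44 Å (0.09).

There remains the height of the barrier itself. The path just followed has a barrier in electronic energy above the minimum at the reactant end of the path at B3LYP-D3(BJ)/def2-SVP in the gas phase that comes to 46.0 kcal/mol. A single-point treatment on the same geometries yields a barrier in electronic energy above the minimum at the reactant end of the path at ωB97M-V/def2-TZVP//B3LYP-D3(BJ)/def2-SVP in the gas phase that comes to 51.3 kcal/mol.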